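The question is which bonds change in the step `Clc1ccccc1-c1cc[c:8]([N:7]=[N+:9]=[N-:3])[n:5]c1>>Clc1ccccc1-c1cc[c:8]2[n:7][n:9][n:3][n:5]2c1` and how high its barrier is. The step drawn here, read from left to right, is an azide-tetrazole ring closure.

One bond has to be made, N5-N3, and none has to be broken outright: every atom of the reactant keeps the neighbours it has, and N5-N3 is the one new connection. N5 is the ring nitrogen of a pyridine. It carries no substituent and has two ring neighbours, one of which is C8. N3 is the end atom of an azide chain, and its one neighbour in the reactant is N9. The chain runs N7, N9, N3 and is attached through N7 to C8, so the reactant is a pyridine with an azide group on the ring carbon next to its nitrogen. The drawn structure puts a formal positive charge on N9 and a formal negative charge on N3. Three atoms, C8, N7 and N9, lie between the two atoms that join. The azide group is the only substituent on C8. The one other substituent in the molecule is an ortho-chlorophenyl group, on the ring carbon para to C8; one unsubstituted ring carbon separates that position from N5.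

In the product, the new bond N5-N3 closes a five-membered ring of four nitrogens and one carbon, fused to the pyridine ring along the bond between C8 and N5. N5 now bears three ring bonds, N3 has two nitrogen neighbours, C8-N7 gains double-bond character, and the drawn structure carries no formal charges.

Barriers from the reactant at its lowest located minimum, in electronic energy, in the gas phase, on geometries optimised at B3LYP-D3(BJ)/def2-SVP. From B3LYP/def2-SVP to B3LYP-D3(BJ)/def2-SVP this step's barrier goes from 21.3 kcal/mol to 20.6 kcal/mol: by -0.7 kcal/mol. The class's own record, 355 steps computed alike: a median move of -0.6 kcal/mol, eight of ten from -1.0 kcal/mol to -0.5 kcal/mol: this step lies inside that span. The barrier at B3LYP/def2-SVP with the class's median added came within 0.4 kcal/mol of the barrier at B3LYP-D3(BJ)/def2-SVP in eight of ten or more of these steps: allow for as much on a next step of the class. On this step itself 21.3 kcal/mol with the median added gives 20.7 kcal/mol, 0.1 kcal/mol from the 20.6 kcal/mol at B3LYP-D3(BJ)/def2-SVP: within that allowance.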